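`[H]/[O+:5]=[C-:1]\[C:8](C)(OO)[C:2](=C)O`

Two single bonds trade places in this step: C1-C2 forms and C8-C2 breaks. The reactant is `[H]/[O+:5]=[C-:1]\[C:8](C)(OO)[C:2](=C)O`. In it C1 carries a formal negative charge and is drawn with a double bond to O5, which bears a hydrogen and a formal positive charge. The neighbour C8 is a carbon with four substituents: C1, a methyl group, a hydroperoxy group and C2. The atom C2 belongs to a vinyl unit that also holds a hydroxyl group. This whole unit leaves C8 and arrives at the adjacent C1. The product is `C=[C:2](O)/[C:1]([OH:5])=[C:8](\C)OO`, which has no formal charges. Along the way C1-O5 drops to a single bond, and C1-C8 rises to a double bond. In the product O5 is an ordinary hydroxyl oxygen, and the new double bond stands next to the vinyl unit that has migrated. At the saddle point the reacting atoms C1, C2 and C8 form a ring of three atoms, with C2 placed between its old partner and its new one.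

The structures say which bonds change. How high is the saddle point above the reactant minimum, and how does that height depend on the level chosen for the energy? The saddle point and the minima on both sides were optimised at B3LYP-D3(BJ)/def2-SVP, and each other level is a single point on those geometries. The convention comes next: unless something else is named, an energy here is an electronic energy at B3LYP-D3(BJ)/def2-SVP in the gas phase, and a barrier is counted from the minimum at the reactant end of the path. For the climb the calculation gives a 26.9 kcal/mol barrier in electronic energy above the minimum at the reactant end of the path at B3LYP-D3(BJ)/def2-SVP in the gas phase. For the whole step it gives a reaction energy in electronic energy between the minima at the two ends of the path at B3LYP-D3(BJ)/def2-SVP in the gas phase that comes to -41.9 kcal/mol.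

What remains when the dispersion term is left out? The calculation then gives a 26.4 kcal/mol barrier in electronic energy above the minimum at the reactant end of the path at B3LYP/def2-SVP//B3LYP-D3(BJ)/def2-SVP in the gas phase. As for the term itself, at B3LYP-D3(BJ)/def2-SVP, in electronic energy, the D3(BJ) dispersion term moves the barrier, counted from the minimum at the reactant end of the path, by 0.5 kcal/mol, which counts as about the same.

What does the next level in the series give? The calculation yields a 27.8 kcal/mol barrier in electronic energy above the minimum at the reactant end of the path at M06-2X/def2-TZVP//B3LYP-D3(BJ)/def2-SVP in the gas phase, along with a reaction energy in electronic energy between the minima at the two ends of the path at M06-2X/def2-TZVP//B3LYP-D3(BJ)/def2-SVP in the gas phase that comes to -39.7 kcal/mol. In the comparison, set against B3LYP-D3(BJ)/def2-SVP, M06-2X/def2-TZVP//B3LYP-D3(BJ)/def2-SVP moves the barrier, counted from the minimum at the reactant end of the path, by 0.9 kcal/mol, which counts as about the same, both in electronic energy in the gas phase.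

One level is left. Here the calculation gives a 30.2 kcal/mol barrier in electronic energy above the minimum at the reactant end of the path at ωB97M-V/def2-TZVP//B3LYP-D3(BJ)/def2-SVP in the gas phase, and beside it stands a reaction energy in electronic energy between the minima at the two ends of the path at ωB97M-V/def2-TZVP//B3LYP-D3(BJ)/def2-SVP in the gas phase that comes to -36.9 kcal/mol. For this saddle point, set against B3LYP-D3(BJ)/def2-SVP, ωB97M-V/def2-TZVP//B3LYP-D3(BJ)/def2-SVP raises the barrier, counted from the minimum at the reactant end of the path, by 3.3 kcal/mol, both in electronic energy in the gas phase.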